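Note to self on `C[CH:2]1[O:1][CH2:6][CH2:9]1>>C[CH:2]=[O:1].[CH2:6]=[CH2:9]`: one methyl group sits on C2, right next to the ring oxygen O1, and it is the only substituent on the ring. The steps classed with this one are steps that start from one molecule, taken from two public data sets and computed anew; they share one pattern of bonds with it: a carbon-carbon bond breaks, a carbon-oxygen bond breaks, a carbon-carbon single bond becomes a double bond and a carbon-oxygen single bond becomes a double bond. For the class it counts which bonds change and which of them share an atom, nothing else in the molecule; no member has more than 9 non-hydrogen atoms.

The reactant is an oxetane, a saturated ring of four atoms running O1, C2, C9, C6 and back to O1. C2 carries the methyl group and one hydrogen, while C6 and C9 each carry two hydrogens. O1 is the ether oxygen of the ring and carries no hydrogen. No atom bears a formal charge. The step takes the ring apart across two opposite bonds: C2-C9 breaks and C6-O1 breaks. Each of the other two ring bonds, C6-C9 and C2-O1, rises to a double bond. Nothing forms between atoms that were apart in the ring. One molecule gives two: ethene, with C6 and C9 now the methylene ends of a carbon-carbon double bond, and acetaldehyde, with C2 now a carbonyl carbon bearing the methyl group and its hydrogen, and O1 a carbonyl oxygen.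

The geometries come from B3LYP-D3(BJ)/def2-SVP; the barriers, electronic energies in the gas phase, count from the minimum at the reactant end of the path. The barrier of this step: 67.8 kcal/mol at M06-2X/def2-TZVP; 66.3 kcal/mol at ωB97M-V/def2-TZVP; the move, -1.5 kcal/mol. Its class, 99 steps computed alike, has a median of -0.9 kcal/mol for that change, with eight of ten from -1.5 kcal/mol to +0.7 kcal/mol: this step lies at the lower edge of that span. The class moves by -0.9 kcal/mol in the median, by less than its allowance; on a single step the median may help or not; what carries over to a next step computed alike is the barrier at M06-2X/def2-TZVP plus the class's median, with an allowance of 1.6 kcal/mol, as an estimate of the barrier at ωB97M-V/def2-TZVP: it held in eight of ten or more of these steps. With nothing added this step's barriers at M06-2X/def2-TZVP and at ωB97M-V/def2-TZVP lie 1.5 kcal/mol apart; with the median added the sum reads 66.9 kcal/mol and misses by 0.6 kcal/mol: within the allowance. This step belongs to the 99 steps counted.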